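`COC(=O)O[C:5]1=[C:7](OC)[CH2:6][N:4]=[N:9][CH2:8]1`

Which bonds are broken and which change their order among C6-N4, C8-N9, C6-C7, C5-C8, C7-C5 and N9-N4 in `COC(=O)O[C:5]1=[C:7](OC)[CH2:6][N:4]=[N:9][CH2:8]1>>COC(=O)O[C:5]([C:7](OC)=[CH2:6])=[CH2:8].[N:4]#[N:9]`? As drawn, from left to right, this step is a retro-Diels-Alder loss of dinitrogen from a 3,6-dihydropyridazine to a diene.

What is the molecule on the left? It is a six-membered ring of C5, C7, C6, N4, N9 and C8, drawn with one double bond between C5 and C7 and another between N4 and N9. C6 is a methylene carbon between C7 and N4, and C8 is a methylene carbon between C5 and N9.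

What sits on these ring carbons? C5 carries the oxygen of a methyl carbonate group, and C7 carries the oxygen of a methoxy group. C6 and C8 each bear two hydrogens and no other group.

What stands on the right? There are two separate molecules, an open-chain diene and dinitrogen. The diene is built on the chain C8, C5, C7, C6, with methylene ends at C8 and C6. Dinitrogen consists of N4 and N9.

Which bonds are gone and which are new? C6-N4 breaks, and C8-N9 breaks. C6-C7 rises to a double bond, and C5-C8 rises to a double bond. C7-C5 drops to a single bond. N9-N4 rises to a triple bond.

The comparison is of electronic energies in the gas phase; only the level of the energy changes: the geometries are those of B3LYP-D3(BJ)/def2-SVP; a reaction energy is the difference between the separate, relaxed molecules of the two sides. From B3LYP-D3(BJ)/def2-SVP to B3LYP-D3(BJ)/def2-TZVP this step's reaction energy goes from -35.0 kcal/mol to -40.2 kcal/mol; the shift is -5.2 kcal/mol. Within the class, over 345 counted steps, the median shift is -6.1 kcal/mol, with eight of ten between -6.6 kcal/mol and -5.5 kcal/mol; this step, one of those counted, lies over that span. On a further step of the class, the class's rule gives its reaction energy at B3LYP-D3(BJ)/def2-TZVP as the one at B3LYP-D3(BJ)/def2-SVP less 6.1 kcal/mol, allowing 0.6 kcal/mol, that span's farthest reach from its median; the margin tells how well the one level can stand in for the other in this class, not how accurate either is. Applied to this step, the rule turns -35.0 kcal/mol into -41.1 kcal/mol (less 6.1 kcal/mol); the calculation at B3LYP-D3(BJ)/def2-TZVP has -40.2 kcal/mol; the difference, 0.9 kcal/mol, is outside the margin.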